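`c1coc([N+:9](=[CH2:1])[CH-:2][C:10]2=[C:4]([CH3:6])CCC2)c1`

I start with what is drawn on the left. N9 carries a furan ring and a double bond to the methylene carbon C1. N9 holds the positive formal charge. Its third neighbour, C2, holds the negative one. C2 is joined to C10, a member of a five-membered carbon ring. C10 is doubly bonded to C4 in that ring, and C4 bears the methyl carbon C6. H6 is one of the hydrogens on C6.

Here is the step as drawn: `c1coc([N+:9](=[CH2:1])[CH-:2][C:10]2=[C:4]([CH3:6])CCC2)c1>>c1coc([N:9]([CH3:1])/[CH:2]=[C:10]2/CCC[C:4]2=[CH2:6])c1`. The step drawn here, read from left to right, is a [1,6] shift of hydrogen from a methyl group, cis to the dipole on the far carbon of the vinyl group, to the methylene end of a vinyl azomethine ylide, giving an N-methyl-1-aminodiene.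

Now I read off what has to change. H6-C6 breaks. H6-C1 forms. I trace the chain: C6, C4, C10, C2, N9, C1. That makes six atoms, with H6 on one end of the chain on the left and on the other end on the right. C6-C4 rises to a double bond. C10-C2 rises to a double bond. C4-C10 drops to a single bond. N9-C1 drops to a single bond. On the right, C1 is a methyl group on N9, and the two formal charges are gone. The furan ring is drawn alike on both sides.

I fix my terms now: here the level is B3LYP-D3(BJ)/def2-SVP in the gas phase, energies are told in electronic energy and a barrier is measured from the minimum at the reactant end of the path, save where something else is named. Also, bond orders are Wiberg bond orders in the IAO basis.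

I look at H6-C6 and H6-C1. The point at 1% of the stretch of the path in which the bonds change has an electronic energy at B3LYP-D3(BJ)/def2-SVP in the gas phase of 0.8 kcal/mol above the minimum at the reactant end of the path, with 1.95 Å for H6-C1 (bond order 0.10), 1.13 Å for H6-C6 (0.84).

Where does the transition state lie? The transition state is reached at 34% of the stretch of the path in which the bonds change.

How high does the path climb to reach it? The climb comes out as a barrier of 2.3 kcal/mol in electronic energy above the minimum at the reactant end of the path at B3LYP-D3(BJ)/def2-SVP in the gas phase. Beside it stands a barrier of 4.9 kcal/mol in electronic energy above the minimum at the reactant end of the path at ωB97M-V/def2-TZVP//B3LYP-D3(BJ)/def2-SVP in the gas phase.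

How far have the changing bonds come at the transition state? Judged by how far the bond changes have come at the transition state, 28% on average (under 40% early, over 60% late), the transition state is early; the per cent of the stretch says where it lies on the way, which is another measure.

I note the overall form of the profile. The path runs in one stage.

Now I go on past the transition state and return to H6-C1 and H6-C6. The point at 94% of the stretch of the path in which the bonds change has an electronic energy at B3LYP-D3(BJ)/def2-SVP in the gas phase of 22.3 kcal/mol below the minimum at the reactant end of the path, with 1.10 Å for H6-C1 (bond order 0.89), 1.98 Å for H6-C6 (0.05).

From the point at 94% of that stretch the energy has 5.1 kcal/mol yet to fall to the minimum at the product end of the path. The step carries a -27.4 kcal/mol reaction energy in electronic energy between the minima at the two ends of the path at B3LYP-D3(BJ)/def2-SVP in the gas phase.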